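Bonds form and break in `N[C:6]#[C:7][CH:1](N)N>>N[C:1](N)=[CH:7][C-:6]=[NH2+]`, the first reaction, and in `C[C@@H:8]([CH:11]=O)[C:2](N)=[O:4]>>C/[CH:8]=[C:2](/N)[O:4][CH:11]=O`, the second reaction. In the drawing with the triple bond, C7-H1 forms and C1-H1 breaks. H1 leaves C1 and ends on C7, the neighbouring carbon. The reactant `N[C:6]#[C:7][CH:1](N)N` is a chain of three carbons. C6 carries an amino group and is joined to C7 by the triple bond; C7 bears nothing but its two carbon neighbours; C1, the saturated end of the chain, carries two amino groups and H1. Three other bonds change in the same step: C7-C6 drops to a single bond, and C1-C7 rises to a double bond, as does the bond from C6 to its nitrogen. C1 starts with four neighbours and ends with three, while C7 starts with two and ends with three. In the product `N[C:1](N)=[CH:7][C-:6]=[NH2+]` the two amino groups stay on C1, and C7 now bears the former H1. At the other end of the chain, the nitrogen on C6 is drawn with a double bond to C6 and a formal positive charge, and C6 takes a formal negative charge. The start has no formal charges; the end has two of opposite sign on neighbouring atoms. The three carbons stay in the same sequence from start to end. For this shift, three of the four named atoms form a ring at the transition state, and a bond that changes lies outside it.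

The second reaction moves a formyl group instead of a hydrogen. Here C11-O4 forms and C8-C11 breaks. C11, the formyl carbon, leaves C8 and ends on O4. In the reactant `C[C@@H:8]([CH:11]=O)[C:2](N)=[O:4]`, C8 is a stereocentre that bears a methyl group, a hydrogen, the formyl group through C11, and C2. C2 is an amide carbon: it carries an amino group and a double bond to O4. Two other bonds change in the same step: C8-C2 rises to a double bond, and C2-O4 drops to a single bond. C8 starts with four neighbours and ends with three, while O4 starts with one and ends with two. In the product `C/[CH:8]=[C:2](/N)[O:4][CH:11]=O` the stereocentre of the reactant is gone, C8 still carries its methyl group and its hydrogen, and O4 links C2 to C11. C11 keeps its own double bond to oxygen and now has no carbon neighbour. A carbon-oxygen-carbon link through O4 has taken the place of the link through C8. Formal charges appear at neither end of this reaction. The reacting atoms C8, C2, O4 and C11 form a ring of four atoms at the transition state.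

Both drawings share a plan: a unit leaves a carbon, attaches to a different atom, and a new carbon-carbon double bond stands in the product. Each product is an isomer of its reactant. The hydrogen of the first reaction steps between neighbouring carbons, whereas the formyl group of the second reaction ends on an oxygen separated by one carbon from its starting point. The atoms on offer also differ: the first reaction has three amino groups and no oxygen, the second an amino group, two oxygens and a methyl group. Placed next to each other as drawn, in the first reaction a hydrogen is among the atoms whose bonds form or break, in the second reaction none is; both start from one molecule and end as one; the two are paired because their electronic barriers lie within 5.0 kcal/mol, their heavy atoms within three, they share no molecule and are not of one class. In the drawing with the triple bond, the hydrogens sit on the amino nitrogens, with H1 alone on carbon. Across the formyl shift, the hydrogens sit on the amino nitrogen, the methyl group, C8 and C11.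

Each barrier is counted from the minimum at the reactant end of the path; all stand at ωB97M-V/def2-TZVP on geometries from B3LYP-D3(BJ)/def2-SVP in the gas phase. A frequency calculation at B3LYP-D3(BJ)/def2-SVP gives the zero-point and thermal terms; the temperature is 298.15 K. From electronic energy to free energy, the first reaction's barrier in kcal/mol reads 48.6 (electronic energy), 44.9 (zero-point energy added), 44.5 (enthalpy), 45.7 (free energy, harmonic, 1 atm), 45.5 (free energy, low modes after Grimme, 1 M). For the second reaction, in kcal/mol: 49.2 in electronic energy, 48.3 with zero-point energy, 47.8 as an enthalpy, 49.6 as a free energy (harmonic, 1 atm), 49.0 as a free energy (low modes after Grimme, 1 M). A move of the standard state from 1 atm to 1 M changes neither free-energy barrier: one species goes in and one saddle point comes out in each reaction. The low modes' treatment after Grimme moves the first reaction's barrier by -0.2 and the second's by -0.6 kcal/mol in the last step, apart from the standard state.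

The two barriers, within 1.0 kcal/mol of each other in electronic energy, lie 3.5 kcal/mol apart in free energy (low modes after Grimme, 1 M), the second reaction's the higher. Zero-point energy changes the first reaction's barrier less the second's by -2.8, the step to enthalpy by +0.1, the step to free energy by -0.6 and the last step by +0.4 kcal/mol: -2.9 kcal/mol in all, from -0.6 kcal/mol in electronic energy to -3.5 kcal/mol in free energy (low modes after Grimme, 1 M); a plus raises the first reaction's barrier against the second's. The largest of the four parts is that of zero-point energy; among pairs of this kind (a hydrogen at the changing bonds in one reaction alone; both from one molecule to one) chosen as this one is, computed alike, in which one step leads at all, it is that step in 74 of every 100. Adding zero-point energy moves the first reaction's barrier by -3.7 and the second reaction's by -0.9 kcal/mol: the first reaction's step is the lower. C1-H1, which breaks, sits at the saturated end of the carbon chain, on the carbon next to the triple bond. Before anything changes the first reaction has seven bonds to hydrogen as drawn, the second seven. Above 2,500 cm-1 the first reaction has seven modes in the reactant and six at the saddle point, the second seven and seven; in both the first count equals the number of bonds to hydrogen atoms; C1-H1, the one bond to hydrogen that breaks in the first reaction, stands beside one such mode that is missing at its saddle point; the second reaction has no bond to hydrogen that breaks and keeps every such mode. Of the two zero-point steps the modes above 2,500 cm-1 give -4.0 in the first reaction and +0.2 kcal/mol in the second, the lower in the first reaction; all other modes together give +0.3 in the first and -1.1 kcal/mol in the second. In this pair, as in 79 of 100 of its kind, the lower zero-point step is that of the reaction with a hydrogen among the atoms whose bonds form or break; here every pair of the kind is counted, whichever step leads, and only the two zero-point steps are compared. In the first reaction one stretch of a bond to hydrogen, a mode above 2,500 cm-1, is there in the reactant and not at the saddle point: that of the bond that breaks; its zero-point energy comes off the barrier; the modes above 2,500 cm-1 put 4.2 kcal/mol between the two zero-point steps, and all other modes together close 1.4 kcal/mol of that gap again.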